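Three bonds have to be made or broken in this step, and the labelled reaction names them: `[C@H]1([C@@H]([C@@H](O)[C@@H](O[C@H]1O[C@H]1C(=O)[C@@H:4]([O:3][C:7](=[O:2])C)[C@H:5](C)O[C@@H]1c1c(O)cc(c2c1oc(cc2=O)-c1ccc(O)cc1)O)C)O)O>>[C:7](=[O:3])([OH:2])C.O[C@@H]1[C@H]([C@@H](O[C@H]([C@@H]1O)O[C@@H]1[C@H](O[C:5](C)=[CH:4]C1=O)c1c2oc(cc(=O)c2c(cc1O)O)-c1ccc(cc1)O)C)O`. O2-H5 forms, and O3-C4 and C5-H5 break. Read left to right, the step is a loss of acetic acid from an acetate.

The ring that carries the acetate has six members: one is an oxygen atom and one is a ketone carbon. C4 bears the acetate through O3 and stands next to the ketone carbon. C5, its other neighbour in the ring, bears a methyl group, the ring oxygen and H5. The acetate's carbon C7 carries O3, a methyl group and the doubly bonded O2. In the products, acetic acid has the former H5 on O2, and O3 is the doubly bonded oxygen on C7. In the other product, C4 and C5 are joined by a double bond, and C5 keeps its methyl group and the ring oxygen. C7-O2 turns into a single bond, C7-O3 becomes double, and C4-C5 turns into a double bond.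

The drawing leaves the rest open. How far is O3 from C4 at the saddle? How far is H5 from C5, and how far from O2? How much of each breaking bond is left there, and how much of the new one is present?

The optimised reactant has O3-C4 of length 1.44 Å at the reactant end and C5-H5 at 1.09 Å in the path's first minimum. The saddle point shows 1.39 Å for O2-H5 and 2.02 Å for O3-C4 and 1.27 Å for C5-H5. The acid carries an O2-H5 length of 0.97 Å at the product end of the path.

What do these distances amount to in terms of bonding? Throughout, the Wiberg bond orders were computed with GFN2-xTB. For the three bonds that are drawn as made or broken, the computation gives an O2-H5 bond order of 0.31 in the transition structure, an O3-C4 bond order of 0.30 and a C5-H5 bond order of 0.47. Around C7, the same structure has a C7-O2 bond order of 1.44 and a C7-O3 bond order of 1.45. In the ring, it has a C4-C5 bond order of 1.30.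

What does this structure cost, and where does the step end? For the energies, gas-phase free energy (298 K and 1 atm, low modes treated after Grimme) is meant, measured from the starting minimum. The energies and geometries are those of OrbMol v2, a neural network potential. The potential approximates ωB97M-V in def2-TZVPD. A small network trained on similar steps at the potential's target DFT level corrected the electronic energies. The calculation finds a barrier that comes to 47.1 kcal/mol. The same calculation places the step at a -7.8 kcal/mol reaction energy between the two end minima, with the products together as one complex. The barrier rests on a single initial conformer. The thermal terms stem from the uncorrected potential.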